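`C[O:5][C:4](=[O:9])[C:3](N)=[C:7](N)N`

What has to be known before two barriers can be set side by side? To begin, where the bonds change. The reacting atoms O5, C4, C3 and C7 form a ring of four atoms at the transition state. In `C[O:5][C:4](=[O:9])[C:3](N)=[C:7](N)N` O5 is bonded to the carbonyl carbon C4, and C4 is joined through C3 to C7, the carbon that carries two amino groups. In the product `C[O:5][C:7](N)(N)[C:3](N)=[C:4]=[O:9]` O5 sits on C7. Two things must happen as drawn: C7-O5 forms and C4-O5 breaks. What remains at C3, C4 and O9 is drawn as a ketene unit.

The second thing to know is what has been changed. The methyl member carries a methyl group on O5; the hydrogen member, `N[C:3]([C:4](=[O:9])[OH:5])=[C:7](N)N`, carries a hydrogen there and goes to `N[C:3](=[C:4]=[O:9])[C:7](N)(N)[OH:5]`. The varied group stands on the migrating oxygen itself, the one atom that takes part in both the new bond and the broken one. Does the group on O5 alter the height of the climb? Does it alter how far each bond to O5 has come at the top? Does it alter where the step ends?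

An energy needs its convention: energies are given in electronic energy at ωB97M-V/def2-TZVP//B3LYP-D3(BJ)/def2-SVP in the gas phase, unless something else is named, and a barrier is counted from the minimum at the reactant end of the path. For the climb, the calculation gives that from the hydrogen member to the methyl member the barrier in electronic energy above the minimum at the reactant end of the path at ωB97M-V/def2-TZVP//B3LYP-D3(BJ)/def2-SVP in the gas phase goes down by 3.3 kcal/mol, from 57.8 kcal/mol to 54.5 kcal/mol.

Now the two transition states, and again a convention: the bond orders are of Wiberg's kind, in the IAO basis, at B3LYP-D3(BJ)/def2-SVP. O5 leaves C4, and the bond to ask about is C4-O5. How far has it gone in each member? According to the calculation, the share of its change in bond order that C4-O5 has made at the transition state of the methyl member, 67%, is larger than that at the transition state of the hydrogen member, 60%. The other bond to O5 is the new one to C7. By the same count, the share of its change in bond order that C7-O5 has made at the transition state of the methyl member, 59%, is larger than that at the transition state of the hydrogen member, 52%. And the two bonds averaged? Here the mean share of their change in bond order that the two forming and breaking bonds have made at the transition state of the hydrogen member, 56%, is smaller than that at the transition state of the methyl member, 63%. As to the place of each saddle point along its path, the transition state of the hydrogen member is central, and the transition state of the methyl member is late.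

How evenly do the bonds change within each member? The calculation gives that the synchronicity at the transition state of the hydrogen member, 0.93, and that at the transition state of the methyl member, 0.93, are about the same.

Where does the step end? On this the calculation finds that the reaction energy in electronic energy between the minima at the two ends of the path at ωB97M-V/def2-TZVP//B3LYP-D3(BJ)/def2-SVP in the gas phase for the hydrogen member, 44.4 kcal/mol, and that for the methyl member, 44.3 kcal/mol, are about the same.

One question is left for a sceptic: what do the barriers look like at the level of the geometries themselves? There the calculation gives a barrier for the hydrogen member of 60.2 kcal/mol in electronic energy above the minimum at the reactant end of the path at B3LYP-D3(BJ)/def2-SVP in the gas phase. Beside it stands a barrier for the methyl member of 56.0 kcal/mol in electronic energy above the minimum at the reactant end of the path at B3LYP-D3(BJ)/def2-SVP in the gas phase.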